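`[Pd:4]([Cl:2])([CH2:1][CH2:6]c1c(cccc1)/N=N/C1=C2N(CCC1)CCCC2)<-[C:5]1N(CCN1c1c(C)cc(cc1C)C)c1c(C)cc(C)cc1C`

The organic partner is a two-carbon arm on Pd4, attached through its end carbon C1. The next carbon along, C6, carries H6 and a benzene ring. On the neighbouring ring carbon, that ring bears an azo link, which runs to a pair of fused six-membered rings sharing a nitrogen at their junction. The carbon that takes the azo link has a ring double bond to the junction carbon. Read all of that as a substituent on C6, the way we read a tail in a series. The labels sit only on the metal, on the arm and on the atoms that touch the metal. The step reads `[Pd:4]([Cl:2])([CH2:1][CH2:6]c1c(cccc1)/N=N/C1=C2N(CCC1)CCCC2)<-[C:5]1N(CCN1c1c(C)cc(cc1C)C)c1c(C)cc(C)cc1C>>[PdH:4]<-1(<-[CH:6](=[CH2:1]1)c1c(cccc1)/N=N/C1CCCN2C=1CCCC2)(<-[C:5]1N(c2c(cc(cc2C)C)C)CCN1c1c(cc(C)cc1C)C)[Cl:2]`.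

The step is the loss of a beta hydrogen from a palladium alkyl to the metal. Arrows in the drawing mark ligand atoms that lend electrons to the metal, and neighbouring carbons with arrows are held side-on as one unit. Both energies and geometries rest on a neural network potential, OrbMol v2. Now take stock of the metal. Pd4 carries three drawn groups at the start and four at the end, with the arm counted once. The ligands of Pd4 at the start include a dimesityl imidazolidinylidene carbene and chloride. As drawn, Pd4-H6 forms, and C6-H6 breaks; C6 joins Pd4 as part of the bound alkene.

The drawing leaves two questions open. Is H6 already in touch with the metal at the start? At the start H6 and C6 are held by Pd4 in an agostic contact that is not drawn. And how do the groups lie around Pd4? On Pd4, C1 lies opposite C5 at the start and the former H6 opposite Cl2 at the end; forms with the ligands rearranged were left out.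

Now walk the three points. What happens to the atoms that move? C6-H6 is 1.26 Å before the step and 1.62 Å in the transition structure. Pd4-H6 goes from 1.55 Å at the saddle point to 1.53 Å after the step. Pd4-C6 is 2.26 Å before the step and 2.26 Å in the transition structure. Does the arm become an alkene along the way? Before the step C1-C6 is 1.47 Å, at the saddle point 1.40 Å, after the step 1.36 Å. Pd4-C1 is 2.04 Å before the step, 2.14 Å at the transition state and 2.28 Å after the step. Do the bystanders on the metal feel any of this? At the saddle point Pd4-C5 comes to 2.03 Å; it is 2.08 Å before the step and 1.98 Å after the step. Pd4-Cl2 measures 2.40 Å at the saddle, against 2.36 Å before the step and 2.44 Å after the step.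

What does the step cost, and where does it land? OrbMol v2 imitates ωB97M-V/def2-TZVPD, and a small network taught at that level on similar steps corrected its electronic energies. Electronic energies hold no zero-point energy, and a hydrogen moves in this step. Values are gas-phase electronic energy, measured from the starting minimum. From there the step climbs over a barrier that comes to 1.0 kcal/mol. One starting conformer lies behind the barrier. Counted from the start, the final form is 3.0 kcal/mol lower. How firmly can we plan on these two numbers? In one direction, forward or back, the barrier lies near the method's error. Read all this as one snapshot from a catalytic cycle. The other steps of the cycle were not computed.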